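What can be read off the drawings before anything is computed? The first molecule, `CC(=O)[N-:1][N+:6](C)=[CH2:7]`, has a methylene carbon, C7, doubly bonded to N6, and N6 also carries a methyl group. Next to N6 stands N1, with a formal negative charge and an acetyl group. The second molecule, `CO[CH:8]=[CH2:5]`, has a double bond between C5 and C8. C8 carries the methoxy group and C5 carries only hydrogens. Each molecule thus offers two reacting ends, and the ends can be paired in two ways.

Which bonds does each pairing make? In one pairing C7-C8 forms and N1-C5 forms, as in `CC(=O)[N-:1][N+:6](C)=[CH2:7].CO[CH:8]=[CH2:5]>>CO[C@@H:8]1[CH2:7][N:6](C)[N:1](C(C)=O)[CH2:5]1`. In the other C7-C5 forms and N1-C8 forms, as in `CC(=O)[N-:1][N+:6](C)=[CH2:7].CO[CH:8]=[CH2:5]>>CO[C@H:8]1[N:1](C(C)=O)[N:6](C)[CH2:7][CH2:5]1`. In both, C7-N6 drops to a single bond and C5-C8 drops to a single bond. Each pairing comes in an endo and an exo shape, which gives four paths by name: endo substituted carbon at carbon, endo substituted carbon at nitrogen, exo substituted carbon at carbon and exo substituted carbon at nitrogen.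

What could be said from the structures alone? The forecaster reasoned that the methoxy group would polarise the double bond, with C5 the nucleophilic end and C8 the end able to stabilise positive charge. It reasoned that C7 would carry the positive character and that N1 would be the anionic end. The forecaster expected that the strongest overlap should pair C5 with C7, and that N1 would then close onto C8. It argued that the other pairing would mismatch both ends and should have the larger barriers. The forecaster judged that a methoxy group in the endo shape would offer little stabilisation, so the exo shape should lie slightly below the endo shape in each pair. The forecaster expected that the barriers would rise from the exo substituted carbon at nitrogen path through the endo substituted carbon at nitrogen path and the exo substituted carbon at carbon path to the endo substituted carbon at carbon path.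

Heights need a convention: the level is ωB97M-V/def2-TZVP//B3LYP-D3(BJ)/def2-SVP in the gas phase and the energies are given in electronic energy, unless something else is named; a barrier is counted from the separated molecules. The blind forecast that the barriers would rise in the order the exo substituted carbon at nitrogen path, the endo substituted carbon at nitrogen path, the exo substituted carbon at carbon path and the endo substituted carbon at carbon path holds as far as the calculation tells them apart: in rising order of the barrier in electronic energy above the separated molecules at ωB97M-V/def2-TZVP//B3LYP-D3(BJ)/def2-SVP in the gas phase: the endo substituted carbon at nitrogen path, 10.9 kcal/mol, and the exo substituted carbon at nitrogen path, 11.7 kcal/mol, about the same; the endo substituted carbon at carbon path, 17.7 kcal/mol, and the exo substituted carbon at carbon path, 18.4 kcal/mol, about the same.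

Can the two paths with the substituted carbon at nitrogen be separated? The barrier in electronic energy above the separated molecules at ωB97M-V/def2-TZVP//B3LYP-D3(BJ)/def2-SVP in the gas phase of the exo substituted carbon at nitrogen path and that of the endo substituted carbon at nitrogen path lie 0.8 kcal/mol apart, which counts as about the same. The endo substituted carbon at nitrogen path and the exo substituted carbon at nitrogen path lie too close to name a winner. And what separates the two pairings within the endo shape? The barrier in electronic energy above the separated molecules at ωB97M-V/def2-TZVP//B3LYP-D3(BJ)/def2-SVP in the gas phase of the endo substituted carbon at carbon path lies 6.8 kcal/mol above that of the endo substituted carbon at nitrogen path. Over all four paths the calculation finds a range of 7.5 kcal/mol between the lowest and the highest value of the barrier in electronic energy above the separated molecules at ωB97M-V/def2-TZVP//B3LYP-D3(BJ)/def2-SVP in the gas phase in the series.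

What do the saddle points look like? Bonds and charges need a definition here: by bond order is meant the Wiberg bond order in the IAO basis, by charge the IAO charge, at B3LYP-D3(BJ)/def2-SVP. One optimised structure has lengths of 2.13 Å for C7-C5 and 2.46 Å for N1-C8 at the transition state of the endo substituted carbon at nitrogen path. At the transition state of the endo substituted carbon at nitrogen path, C7-C5 is further along than N1-C8. Beside it stands a structure with lengths of 2.21 Å for C7-C5 and 2.39 Å for N1-C8 at the transition state of the exo substituted carbon at nitrogen path. The calculation then has lengths of 2.23 Å for C7-C8 and 2.24 Å for N1-C5 at the transition state of the endo substituted carbon at carbon path and lengths of 2.17 Å for C7-C8 and 2.21 Å for N1-C5 at the transition state of the exo substituted carbon at carbon path. How far along the path do these structures lie? The transition state is early in all four paths.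

What of the products, `CO[C@@H]1CN(C)N(C(C)=O)C1` and `CO[C@@H]1CCN(C)N1C(C)=O`? In rising order of the reaction energy in electronic energy between the separate, relaxed molecules of the two sides at ωB97M-V/def2-TZVP//B3LYP-D3(BJ)/def2-SVP in the gas phase: the endo substituted carbon at nitrogen path, -51.6 kcal/mol, and the exo substituted carbon at nitrogen path, -51.6 kcal/mol, about the same; the endo substituted carbon at carbon path, -44.6 kcal/mol, and the exo substituted carbon at carbon path, -44.6 kcal/mol, about the same.

What do the reacting atoms carry at the saddle points? In rising order of the charge on C7 at the transition state: the endo substituted carbon at carbon path, -0.18 e, and the exo substituted carbon at carbon path, -0.17 e, about the same; the exo substituted carbon at nitrogen path, -0.14 e, and the endo substituted carbon at nitrogen path, -0.13 e, about the same. At the other end of the first molecule, in rising order of the charge on N1 at the transition state: the endo substituted carbon at nitrogen path, -0.38 e, and the exo substituted carbon at nitrogen path, -0.36 e, about the same; the exo substituted carbon at carbon path, -0.30 e, and the endo substituted carbon at carbon path, -0.29 e, about the same.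

Does the charge on N1 at the transition state go along with the barrier here?

Among the four paths, in every pair that differs in both, the lower barrier in electronic energy above the separated molecules at ωB97M-V/def2-TZVP//B3LYP-D3(BJ)/def2-SVP in the gas phase goes with the more negative charge on N1 at the transition state.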